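Question: in `C/[N:7]=[C:3](\C)[O:1][c:6]1cccc(C2CC2)c1>>C[N:7]([C:3](C)=[O:1])[c:6]1cccc(C2CC2)c1`, which bonds have to be made and broken, what sits at the reacting atoms, and how does the barrier of this step stand among the barriers of its class? As drawn, from left to right, this step is a Chapman rearrangement.

The bond to be made is C6-N7, and the bond to be broken is C6-O1. Two further bonds change their order in the same step: O1-C3 rises to a double bond, and C3-N7 drops to a single bond.

The reactant `C/[N:7]=[C:3](\C)[O:1][c:6]1cccc(C2CC2)c1` is an aryl imidate. Its carbon C3 carries a methyl group, the single-bonded O1 and the double-bonded N7. Besides C3, N7 bears one methyl group. O1 links C3 to the benzene ring through C6, a ring carbon whose two ring neighbours each carry a hydrogen. The ring has one other substituent, a cyclopropyl group, on the ring carbon meta to C6. That group is a three-membered carbon ring, and none of its bonds is among those that change. The atoms O1, C3 and N7 form the three-atom chain that joins the two ends of the shift: C6 is bound to one end of it in the reactant and to the other end in the product.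

New in the product `C[C:3](=[O:1])[N:7](C)[c:6]1cccc(C2CC2)c1`, a tertiary amide, are the bond C6-N7 and the carbonyl group at C3. N7 now bears the ring, its methyl group and C3, while C3 bears its methyl group, N7 and the terminal oxygen O1.

On geometries from B3LYP-D3(BJ)/def2-SVP throughout: electronic energies in the gas phase, with barriers from the reactant at its lowest located minimum. The barrier of this step: 41.2 kcal/mol at B3LYP-D3(BJ)/def2-SVP; 40.3 kcal/mol at ωB97M-V/def2-TZVP; the move, -0.9 kcal/mol. Among the 117 steps of its class computed alike the median move is +0.3 kcal/mol; between -0.8 kcal/mol and +1.3 kcal/mol lie eight of ten: this step lies under the lower end of that span. Between B3LYP-D3(BJ)/def2-SVP and ωB97M-V/def2-TZVP the class's median move is small, +0.3 kcal/mol: on a next step of this class computed alike it is the allowance that counts: 1.1 kcal/mol around the barrier at B3LYP-D3(BJ)/def2-SVP with the median added, as in eight of ten or more of these steps. On this step itself 41.2 kcal/mol with the median added gives 41.5 kcal/mol, 1.2 kcal/mol from the 40.3 kcal/mol at ωB97M-V/def2-TZVP: outside that allowance; without the median added the miss is 0.9 kcal/mol; this step is itself among the 117 steps counted.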